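Start with the drawing, and with what sits on the reacting atoms: `C/[N:1]=[CH:4]/[O:2][C:9](=O)c1ccc(C(F)(F)F)cc1>>C[N:1]([CH:4]=[O:2])[C:9](=O)c1ccc(C(F)(F)F)cc1`. As drawn, from left to right, this step is a Mumm rearrangement.

Left side: one open chain, and the four reacting atoms stand in a row, N1, C4, O2, C9. N1 carries a methyl group and is double-bonded to C4. C4 carries one hydrogen, and its other neighbour is O2. O2 has two single bonds, one to C4 and one to C9, and no hydrogen. C9 is a carbonyl carbon: besides O2 it bears a doubly bonded oxygen, unlabelled, and a benzene ring. That ring has a trifluoromethyl group para to C9, so the group on O2 is a para-trifluoromethylbenzoyl group. Note for later: N1 and C9 have no bond on the left and stand three bonds apart along the chain. No atom on either side carries a formal charge, and the benzene ring is the one ring on both sides.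

Four bonds change. N1-C9 forms and O2-C9 breaks, so C9 trades O2 for N1 as its partner. C4-O2 rises to a double bond, and C4-N1 drops to a single bond. The methyl group, the hydrogen on C4, the carbonyl group at C9 and the substituted ring keep their bonds.

New in the product: a nitrogen with three single bonds, to the methyl group, to C4 and to C9, and a formyl group built from C4 and O2. It is an imide, with two carbonyl groups on N1.

Barriers from the reactant at its lowest located minimum, in electronic energy, in the gas phase, on geometries optimised at B3LYP-D3(BJ)/def2-SVP. The barrier of this step: 22.4 kcal/mol at B3LYP-D3(BJ)/def2-SVP; 21.9 kcal/mol at B3LYP-D3(BJ)/def2-TZVP; the move, -0.5 kcal/mol. Over 39 steps of the class, computed alike, that change has a median of 0.0 kcal/mol; its middle eight tenths run from -0.5 kcal/mol to +0.5 kcal/mol: this step lies at the lower edge of that span. Between B3LYP-D3(BJ)/def2-SVP and B3LYP-D3(BJ)/def2-TZVP the class's median move is small, 0.0 kcal/mol: on a next step of this class computed alike it is the allowance that counts: 0.5 kcal/mol around the barrier at B3LYP-D3(BJ)/def2-SVP with the median added, as in eight of ten or more of these steps. Tried on this step: 22.4 kcal/mol expected, 21.9 kcal/mol found at B3LYP-D3(BJ)/def2-TZVP: off by 0.5 kcal/mol, inside the allowance.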